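Start with the groups around the reacting atoms in `C/[N:4]=[N+:8](\C)[N-:6]C(=O)C(F)(F)F.CCO[C:5]#[CH:3]>>CCO[C:5]1=[CH:3][N:6](C(=O)C(F)(F)F)[N:8](C)[N:4]1C`. What stands on the chain of three nitrogens? N4 carries a methyl group and a double bond to N8. N8 carries another methyl group and the formal positive charge. N6 carries the formal negative charge and the trifluoroacetyl group. And what stands on the other molecule? C5 carries the ethoxy group through its oxygen, C3 carries one hydrogen, and C5-C3 is drawn as a triple bond.

Now turn to the product side and walk around its ring. You meet five atoms: C5, C3, N6, N8 and N4, and then you are back at C5. Which new connections does that walk demand? The nitrogen at the methyl end of the chain, N4, is joined to C5, the carbon with the ethoxy group. The nitrogen at the other end, N6, is joined to C3, the carbon with the hydrogen. So the two ends of the chain close onto the two carbons of the triple bond, and the middle nitrogen, N8, takes no new partner.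

What has happened to the bonds left behind? Each of the three nitrogens in the product as drawn has three single bonds, and the formal charges of the chain are gone. C5 and C3 stay joined, now by a double bond inside the ring. You can see that the ethoxy group sits on the ring next to N4, while the trifluoroacetyl group sits on N6, next to the hydrogen-bearing C3.

Each number in a solvent rests on single points at the gas-phase geometries, in electronic energy at B3LYP-D3(BJ)/def2-SVP, and is set against the gas phase; the barrier is counted from the complex of the two partners; up to 0.5 kcal/mol counts as about the same. The calculation finds a barrier of 16.2 kcal/mol in the gas phase for this step. For acetonitrile, the conductor-like model raises the barrier by 1.7 kcal/mol; SMD raises it by 1.1 kcal/mol. For toluene, the conductor-like model raises the barrier by 0.9 kcal/mol; SMD lowers it by 0.4 kcal/mol: the second counts as about the same as in the gas phase. No bond inside the ethoxy group or the trifluoroacetyl group changes in this step. Of the two solvents in the conductor-like model, acetonitrile gives the higher barrier, by 0.8 kcal/mol. By charge is meant the IAO charge. The labelled atoms are N4, N8 and N6 of the nitrogen chain and C5 and C3 of the triple bond: N4-C5 and N6-C3 form, N4-N8 drops to a single bond, and C5-C3 goes from a triple to a double bond. At the transition state the labelled atoms bear 0.19 e less charge, signs aside, than at the reactant end of the path. Of every 100 steps computed alike whose labelled atoms bear over 0.10 e less charge, signs aside, at the transition state, acetonitrile in the conductor-like model lowers the barrier in 31, leaves it about the same in 35 and raises it in 34: this step is one of the 34 with the higher barrier; in SMD acetonitrile raises this step's barrier.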